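Which bonds have to be made and broken in the step `CC(=O)c1cccc([C:1]#[N+:9][S-:3])c1.Br[C:6]#[CH:2]>>CC(=O)c1cccc(-[c:1]2[n:9][s:3][cH:2][c:6]2Br)c1`, and what does each reacting atom carry?

Two bonds have to be made, C1-C6 and S3-C2, and each pair of atoms joined on the left stays joined on the right, with two of those bonds redrawn. The step drawn here, read from left to right, is a 1,3-dipolar cycloaddition of a nitrile sulfide to an alkyne.

Start with the left side. The nitrile sulfide is a benzene ring with two groups in a meta relation: an acetyl group, and the chain C1, N9, S3, attached through C1. C1 is joined to N9 by a triple bond, N9 carries a formal positive charge, and S3, which has N9 as its one neighbour, carries a formal negative charge. The partner is bromoacetylene, a two-carbon molecule with a triple bond between C6 and C2: C6 bears the bromine, and C2 bears the one hydrogen.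

On the right stands a single molecule, and neither formal charge remains. It contains a five-membered ring built from three carbons, one nitrogen and one sulfur. In that ring, the new bond C1-C6 joins the carbon that holds the aryl group to the carbon that holds the bromine, and the new bond S3-C2 joins the sulfur to the carbon that holds the hydrogen. The triple bonds C1-N9 and C6-C2 of the left side are now both drawn as ring bonds.

The two levels differ in how the energy is computed, not in the structures: the geometries are those of B3LYP-D3(BJ)/def2-SVP; electronic energies in the gas phase are used throughout; by reaction energy is meant the difference between the separate, relaxed molecules of the two sides. This step's reaction energy reads -84.3 kcal/mol at B3LYP-D3(BJ)/def2-SVP and -91.3 kcal/mol at ωB97M-V/def2-TZVP; that is a shift of -7.0 kcal/mol. Over 396 counted steps of this class, the same change of level shifts the reaction energy by -6.5 kcal/mol in the median, by -8.3 kcal/mol to -4.7 kcal/mol in eight of ten; this step, one of those counted, lies inside that span. Given a further step of the class, the class's rule gives that step's reaction energy at ωB97M-V/def2-TZVP as the one at B3LYP-D3(BJ)/def2-SVP less 6.5 kcal/mol, allowing 1.8 kcal/mol (how far that span reaches from its median); the margin is on the shift between the two levels alone, not on how accurate either level is. On this step: -84.3 kcal/mol less 6.5 kcal/mol gives -90.8 kcal/mol, where ωB97M-V/def2-TZVP gives -91.3 kcal/mol; the difference, 0.5 kcal/mol, is inside the margin.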